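Reading `O=[C:6]=[C:7](F)F.CC[C:1]#[C:9]CC#N>>CC[C:1]1=[C:9](CC#N)[C:7](F)(F)[C:6]1=O` from left to right, we have two bonds to make, C7-C9 and C6-C1, and none to break outright. C7-C6 drops to a single bond, and C1-C9, the triple bond of the alkyne, ends as the double bond of the new ring. C6 carries the oxygen and C7 the two fluorines; C1 carries the ethyl group and C9 the chain with the cyano group. C7 ends up joined to C9 and C6 to C1, so a ring of four carbons closes.

The step drawn here, read from left to right, is a [2+2] cycloaddition of a ketene with an alkyne to a cyclobutenone.

We want to know how high the saddle point of this step stands, and how far that number differs from level to level. The saddle point and the minima on both sides were optimised at B3LYP-D3(BJ)/def2-SVP in the gas phase, and each other level here is a single point on those structures. What does each of them make of the barrier? And what does each make of the reaction energy? Our convention on this board: unless the sentence names something else, read every energy as electronic energy at B3LYP-D3(BJ)/def2-SVP in the gas phase and every barrier as measured from the separated molecules.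

We take the shifts one at a time, and the level of the optimisation stays the reference throughout. Starting with the first single point, with B3LYP-D3(BJ)/def2-SVP as the reference, M06-2X/6-31G(d)//B3LYP-D3(BJ)/def2-SVP gives a barrier, counted from the separated molecules, that is 2.4 kcal/mol higher, in electronic energy in the gas phase. Now the second single point: with B3LYP-D3(BJ)/def2-SVP as the reference, ωB97X-D/6-311+G(d,p)//B3LYP-D3(BJ)/def2-SVP gives a barrier, counted from the separated molecules, that is 5.0 kcal/mol higher, in electronic energy in the gas phase. The third single point uses the basis set of the optimisation: with B3LYP-D3(BJ)/def2-SVP as the reference, PBE0-D3(BJ)/def2-SVP//B3LYP-D3(BJ)/def2-SVP gives a barrier, counted from the separated molecules, that is 1.7 kcal/mol lower, in electronic energy in the gas phase.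

Now we write the barriers themselves on the board, in the same order, opening with the level of the optimisation. There the step has a 2.8 kcal/mol barrier above the separated molecules, in electronic energy at B3LYP-D3(BJ)/def2-SVP in the gas phase. The first single point yields a 5.2 kcal/mol barrier above the separated molecules, in electronic energy at M06-2X/6-31G(d)//B3LYP-D3(BJ)/def2-SVP in the gas phase. The second yields a 7.8 kcal/mol barrier above the separated molecules, in electronic energy at ωB97X-D/6-311+G(d,p)//B3LYP-D3(BJ)/def2-SVP in the gas phase. For the third, the step has a 1.1 kcal/mol barrier above the separated molecules, in electronic energy at PBE0-D3(BJ)/def2-SVP//B3LYP-D3(BJ)/def2-SVP in the gas phase, and counted from the complex it has a 6.9 kcal/mol barrier above the complex of the two partners, in electronic energy at PBE0-D3(BJ)/def2-SVP//B3LYP-D3(BJ)/def2-SVP in the gas phase. The depth of the complex is no sharp number here: in a double-zeta basis close partners borrow each other's basis functions, and that lowers both the complex and the transition state by a few kcal/mol against the separated molecules.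

That leaves the other end of the step, with the ring closed and the product relaxed. How much energy separates the two sides? We start again from the level of the optimisation, which has a -76.0 kcal/mol reaction energy between the separate, relaxed molecules of the two sides, in electronic energy at B3LYP-D3(BJ)/def2-SVP in the gas phase. Beside it on the board goes a -78.0 kcal/mol reaction energy between the separate, relaxed molecules of the two sides, in electronic energy at M06-2X/6-31G(d)//B3LYP-D3(BJ)/def2-SVP in the gas phase. The next entry is a -77.9 kcal/mol reaction energy between the separate, relaxed molecules of the two sides, in electronic energy at ωB97X-D/6-311+G(d,p)//B3LYP-D3(BJ)/def2-SVP in the gas phase. The last entry is a -85.1 kcal/mol reaction energy between the separate, relaxed molecules of the two sides, in electronic energy at PBE0-D3(BJ)/def2-SVP//B3LYP-D3(BJ)/def2-SVP in the gas phase.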